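The bonds to make in `c1coc(/[CH:5]=[CH:6]/[CH:1]=[CH2:7])c1.C=CC(=O)[CH:3]=[CH2:9]>>C=CC(=O)[C@H:3]1[C@H:5](c2ccco2)[CH:6]=[CH:1][CH2:7][CH2:9]1` are C7-C9 and C5-C3. C7 and C9 are the two methylene ends of the partners, and C5 and C3 are the other ends of the diene and of the reacting vinyl group. Around them the drawing has to be rewritten: C1-C6 rises to a double bond, while C7-C1, C6-C5 and C9-C3 each drop to a single bond. C5 keeps its furan ring and C3 keeps its carbonyl group, and the other vinyl group on that carbonyl stays untouched. The new carbocycle in the product is six-membered, built from C3, C5, C6, C1, C7 and C9.

The step drawn here, read from left to right, is a Diels-Alder reaction.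

The saddle point in question is exo, with the ketone's carbonyl group s-cis to the reacting double bond beside it. A chemist planning this reaction wants one figure for its barrier, yet one saddle point can be quoted in several ways. How high is it in plain electronic energy? Where does it land in each other kind of energy? And what happens to it when the method changes on the same structures?

To start, the level is ωB97M-V/def2-TZVP//B3LYP-D3(BJ)/def2-SVP in the gas phase, the energies are given in electronic energy and a barrier is counted from the separated molecules, unless something else is named. The calculation gives a 13.8 kcal/mol barrier in electronic energy above the separated molecules at ωB97M-V/def2-TZVP//B3LYP-D3(BJ)/def2-SVP in the gas phase.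

Now walk up the ladder of energies. The next rung is a 15.7 kcal/mol barrier in electronic energy with zero-point energy above the separated molecules at ωB97M-V/def2-TZVP//B3LYP-D3(BJ)/def2-SVP in the gas phase. After that stands a 14.9 kcal/mol barrier in enthalpy above the separated molecules at ωB97M-V/def2-TZVP//B3LYP-D3(BJ)/def2-SVP in the gas phase. The rung that synthetic chemists tend to quote is a 28.6 kcal/mol barrier in free energy (harmonic, 1 atm) above the separated molecules at ωB97M-V/def2-TZVP//B3LYP-D3(BJ)/def2-SVP in the gas phase. For comparison on the geometry's own footing, at B3LYP-D3(BJ)/def2-SVP in the gas phase, free energy (harmonic, 1 atm) in place of electronic energy raises the barrier, counted from the separated molecules, by 14.8 kcal/mol.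

The soft vibrations get a separate treatment. The scheme after Grimme gives each vibration an entropy between that of a harmonic oscillator and that of a free rotor, closer to the rotor the softer the vibration, while zero-point energy and enthalpy stay harmonic. With it the calculation arrives at a 29.5 kcal/mol barrier in free energy (low modes after Grimme, 1 atm) above the separated molecules at ωB97M-V/def2-TZVP//B3LYP-D3(BJ)/def2-SVP in the gas phase.

The standard state is the last switch. The harmonic treatment then comes to a 26.8 kcal/mol barrier in free energy (harmonic, 1 M) above the separated molecules at ωB97M-V/def2-TZVP//B3LYP-D3(BJ)/def2-SVP in the gas phase. The Grimme treatment comes to a 27.6 kcal/mol barrier in free energy (low modes after Grimme, 1 M) above the separated molecules at ωB97M-V/def2-TZVP//B3LYP-D3(BJ)/def2-SVP in the gas phase.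

Now the method. Keeping the structures of the saddle point and of the minima on both sides as B3LYP-D3(BJ)/def2-SVP gave them, the barrier in electronic energy above the separated molecules in the gas phase is 5.5 kcal/mol at B3LYP-D3(BJ)/def2-SVP, 15.2 kcal/mol at B3LYP/6-31G(d), 4.5 kcal/mol at B3LYP-D3(BJ)/6-31G(d), 10.5 kcal/mol at M06-2X/6-311+G(d,p) and 13.8 kcal/mol at ωB97M-V/def2-TZVP. Two of these also read as shifts. With B3LYP-D3(BJ)/def2-SVP as the reference, B3LYP/6-31G(d)//B3LYP-D3(BJ)/def2-SVP gives a barrier, counted from the separated molecules, that is 9.7 kcal/mol higher, in electronic energy in the gas phase. With B3LYP-D3(BJ)/def2-SVP as the reference, M06-2X/6-311+G(d,p)//B3LYP-D3(BJ)/def2-SVP gives a barrier, counted from the separated molecules, that is 5.0 kcal/mol higher, in electronic energy in the gas phase.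

That leaves the destination of the step, the finished ring. The ring closure comes with a -35.5 kcal/mol reaction energy in electronic energy between the minima at the two ends of the path at ωB97M-V/def2-TZVP//B3LYP-D3(BJ)/def2-SVP in the gas phase. The same closure shows a -29.0 kcal/mol reaction energy in electronic energy between the minima at the two ends of the path at B3LYP-D3(BJ)/def2-SVP in the gas phase.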